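Start at the reactant end of the path, where every bond still stands as drawn and the two molecules share no bond. On one side is the azide `[N-]=[N+]=Nc1c(F)c(F)c(F)c(F)c1F`, a chain of three nitrogens on a benzene ring that carries five fluorines. On the other is the alkene `CO/C=C/C#N`, a carbon-carbon double bond with a methoxy group at one end and a cyano group at the other. As a synthetic chemist I want the labels in front of me, and here is the whole step: `Fc1c(F)c(F)c([N:7]=[N+:6]=[N-:4])c(F)c1F.CO/[CH:8]=[CH:2]/C#N>>CO[C@H:8]1[N:7](c2c(F)c(F)c(F)c(F)c2F)[N:6]=[N:4][C@@H:2]1C#N`. The step drawn here, read from left to right, is a 1,3-dipolar cycloaddition of an azide to an alkene.

Now read the labels. N7 is the azide nitrogen bonded to the benzene ring, N6 is the middle nitrogen and N4 is the terminal one. C8 bears the methoxy group and C2 bears the cyano group. Two bonds form, N7-C8 and N4-C2, and they join the two ends of the azide chain to the two alkene carbons. The product holds a ring of five atoms, N7, N6, N4, C2 and C8, with the fluorinated benzene ring on N7. C8-C2 drops to a single bond, and N7-N6 drops to a single bond. N6 and N4 carry a double bond in the drawn product, and neither nitrogen carries a formal charge there. C8 and C2 are both stereocentres in the drawn product.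

To follow all this along the path, two conventions come in. The setting, unless another is named: electronic energy, B3LYP-D3(BJ)/def2-SVP, the gas phase, with a barrier measured from the complex of the two partners. Also, by bond order is meant the Wiberg bond order in the IAO basis.

Where does the transition state lie, and how do N7-C8 and N4-C2 stand there? The transition state comes at 46% of the stretch of the path in which the bonds change. 46% into the stretch of the path in which the bonds change, the electronic energy at B3LYP-D3(BJ)/def2-SVP in the gas phase stands at 24.1 kcal/mol above the complex of the two partners; N7-C8 is 2.10 Å long (bond order 0.32), N4-C2 is 2.11 Å long (0.39).

How high is that climb? The calculation puts it at a barrier of 24.1 kcal/mol in electronic energy above the complex of the two partners at B3LYP-D3(BJ)/def2-SVP in the gas phase. Beside it stands a barrier of 27.6 kcal/mol in electronic energy above the complex of the two partners at ωB97M-V/def2-TZVP//B3LYP-D3(BJ)/def2-SVP in the gas phase.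

Is this transition state early or late? At the transition state the two forming bonds stand, on average, at 38% of their change in bond order; under 40% counts as early and over 60% as late, so it is early; the per cent of the stretch measures something else, the place on the way. The path runs in one stage.

Look again at the atom pairs N7 and C8, N4 and C2. 75% into the stretch of the path in which the bonds change, the electronic energy at B3LYP-D3(BJ)/def2-SVP in the gas phase stands at 14.0 kcal/mol above the complex of the two partners; N7-C8 is 1.80 Å long (bond order 0.65), N4-C2 is 1.79 Å long (0.75). The path goes on beyond the point at 75% of that stretch: the energy there is still 21.0 kcal/mol above the minimum at the product end of the path. The step comes out with a reaction energy of -7.0 kcal/mol in electronic energy between the minima at the two ends of the path at B3LYP-D3(BJ)/def2-SVP in the gas phase.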